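I look at the step as drawn: `[H]/N=[CH:6]\[CH2:9][OH:2].N=[C:1]=[CH2:3]>>[H]/N=[CH:6]\[O:2][CH2:9]/[C:1](=N/[H])[CH3:3]`. The forecaster pictured C6 passing from C9 to O2 in one event. I keep that thought in mind and read the drawing for myself. Partner A is `[H]/N=[CH:6]\[CH2:9][OH:2]`, which bears O2, H2, C6 and C9, and partner B is `[CH2:3]=[C:1]=N`, which bears C1 and C3. In partner A, C9 carries O2, O2 bears H2, and C6 is the imine carbon. In partner B, C1 is the central carbon and C3 is the methylene end.

Now the product. O2 is bonded to both C6 and C9. C9 is bonded to C1, and C3 ends as a methyl group. So three bonds form: C3-H2, C6-O2 and C9-C1. Two bonds break: O2-H2 and C9-C6. C3-C1 drops to a single bond. The reacting atoms C6, O2, H2, C3, C1 and C9 form a ring of six atoms at the transition state. That is my inventory, and I commit to it.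

Next I follow the forecaster's reasoning. It expected C1 to take the new carbon bond and C3 to take the proton. It reasoned that the nitrogen on C6 should ease the passage of the migrating carbon. The forecaster argued that breaking a full carbon-carbon single bond and a strong oxygen-hydrogen bond in one step should cost dearly. It thought the electron count of the ring should give little extra help. The forecaster concluded that the cost should outweigh the help, and it guessed one figure for the barrier.

The forecaster pictured C6 roughly midway between C9 and O2 at the transition state. It guessed one distance for the forming C6-O2 and another for the breaking C9-C6. It expected bond making and bond breaking to have come about equally far, so the transition state should sit centrally. I write all of that down and turn to the calculation.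

I take the height of the climb now. Energies are given in electronic energy at ωB97M-V/def2-TZVP//B3LYP-D3(BJ)/def2-SVP in the gas phase, unless something else is named, and a barrier is counted from the separated molecules. The calculation gives a barrier of 85.6 kcal/mol in electronic energy above the separated molecules at ωB97M-V/def2-TZVP//B3LYP-D3(BJ)/def2-SVP in the gas phase. The blind forecast of 46.0 kcal/mol for the barrier in electronic energy above the separated molecules at ωB97M-V/def2-TZVP//B3LYP-D3(BJ)/def2-SVP in the gas phase was 39.6 kcal/mol too low.

The frontier orbitals are my next stop. The gap from the HOMO of partner A to the LUMO of partner B at B3LYP-D3(BJ)/def2-SVP, 7.0 eV, is larger than the gap from the HOMO of partner B to the LUMO of partner A at B3LYP-D3(BJ)/def2-SVP, 6.2 eV.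

Now I go to the saddle point itself. It has a single imaginary frequency of 770i cm-1. C6-O2 is my next question. The optimised structure has a C6-O2 distance of 1.85 Å at the transition state. The forecast of 1.95 Å for C6-O2 was 0.10 Å too long, which counts as a hit.

I move to the old bond at C6. Along the path I read a C9-C6 distance of 1.51 Å at the reactant end of the path and then a C9-C6 distance of 1.66 Å at the transition state. The forecast of 2.05 Å for C9-C6 was 0.39 Å too long.

Now H2, caught between O2 and C3. The saddle point places it with an O2-H2 distance of 1.77 Å and a C3-H2 distance of 1.13 Å. I still owe C9-C1. Here the computed structure has a C9-C1 distance of 2.14 Å.

One question remains: the look of the transition state. Charges are IAO charges and bond orders are Wiberg bond orders in the IAO basis, at B3LYP-D3(BJ)/def2-SVP. O2-H2 has made 88% of its change in bond order at the transition state, and C3-H2 has made 88% of its change in bond order. C6-O2 has made 30% of its change in bond order, C9-C1 has made 33% of its change in bond order, and C9-C6 has made 35% of its change in bond order. On average the several forming and breaking bonds stand at 55% of their change in bond order. The blind forecast that the transition state would be central holds: this is a central transition state.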